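Which bonds have to be made and broken in `CC(=O)C[CH2:6][c:8]1[n:3][o:4][c:7](=O)[o:1]1>>CC(=O)C[CH2:6][N:3]=[C:8]=[O:1].O=[C:7]=[O:4]`, and what barrier does this step have? The step drawn here, read from left to right, is a loss of carbon dioxide from a dioxazolone to an isocyanate (the Lossen type). C6-N3 has to be made, and C6-C8, N3-O4 and C7-O1 have to be broken, so one bond forms and three break. C8-O1 rises to a double bond, and O4-C7 rises to a double bond. The ring of the reactant `CC(=O)C[CH2:6][c:8]1[n:3][o:4][c:7](=O)[o:1]1` has five members: two carbons, one nitrogen and two oxygens. Read round this ring, C8 carries a double bond to N3, N3 a single bond to O4, O4 a single bond to C7, C7 a single bond to O1, and O1 a single bond back to C8. C7 also bears a carbonyl oxygen outside the ring, and this oxygen stays on C7 in the drawn product. C8 bears the side chain through C6, a methylene group. A second methylene group links C6 to the carbonyl carbon of a methyl ketone, and none of the bonds of that ketone changes as drawn. N3 bears nothing in the reactant beyond its two ring neighbours, and C6 keeps its two hydrogens on both sides of the arrow. The two ring bonds that break cut the ring into two molecules. In `CC(=O)C[CH2:6][N:3]=[C:8]=[O:1]`, the side chain stands on N3 through C6, and C8 now has double bonds to N3 and to O1 and has lost its carbon substituent. In `O=[C:7]=[O:4]`, C7 holds O4 and the carbonyl oxygen by double bonds. Barriers from the reactant at its lowest located minimum, in electronic energy, in the gas phase, on geometries optimised at B3LYP-D3(BJ)/def2-SVP. This step's barrier reads 39.3 kcal/mol at B3LYP/def2-SVP and 39.7 kcal/mol at B3LYP-D3(BJ)/def2-SVP, a move by +0.4 kcal/mol. Of its class 132 steps are computed alike: for them that move has a median of -0.3 kcal/mol, and eight of ten lie between -0.5 kcal/mol and -0.1 kcal/mol: this step lies over the upper end of that span. In eight of ten or more of these steps the class's median, added to the barrier at B3LYP/def2-SVP, gave the barrier at B3LYP-D3(BJ)/def2-SVP to within 0.2 kcal/mol: on a next step of the class computed alike allow for that much. This step's own sum, 39.0 kcal/mol, misses its barrier at B3LYP-D3(BJ)/def2-SVP by 0.7 kcal/mol: more than the allowance.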